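In `CO[B:9](OC)[CH2:3]/[CH:4]=[CH:7]/C(C)=O>>CO[B:9](OC)[C@@H:7](C(C)=O)[CH:4]=[CH2:3]`, the bond to be made is B9-C7 and the bond to be broken is B9-C3. The step drawn here, read from left to right, is a 1,3-borotropic shift of an allylboron compound. The reactant `CO[B:9]([CH2:3]/[CH:4]=[CH:7]/C(C)=O)OC` is a dimethyl boronic ester and also a methyl ketone. Its boron atom B9 carries two methoxy groups and one carbon, the methylene carbon C3. C3 is bonded to C4, and C4 is joined by a double bond to C7. C7 carries one hydrogen and the acetyl group, whose carbonyl carbon stands directly on this alkene carbon. The double bond is drawn with C3 and the acetyl group trans across it. The three carbons C3, C4 and C7 make up the chain along which the change takes place, with boron at the C3 end and the acetyl group at the C7 end.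

In the product `[CH2:3]=[CH:4][C@@H:7]([B:9](OC)OC)C(C)=O`, the same atoms are connected differently. B9 is bonded to C7, which is now a saturated carbon with four different substituents: the boron atom, the acetyl group, C4 and one hydrogen. It is drawn as the single stereocentre of the molecule. C4 and C3 form a terminal vinyl group, with C3 as its methylene end.

Read from left to right, B9-C7 forms and B9-C3 breaks in the same step. C3-C4 rises to a double bond, and C4-C7 drops to a single bond. The double bond therefore moves one position along the chain, while boron passes from one end of the chain to the other. Reactant and product are isomers: one molecule enters the step, and no atom joins or leaves it. Boron keeps both methoxy groups, the acetyl group stays on C7, and C4 stays bonded to both C3 and C7. At the reacting atoms, the two methoxy groups stand on B9 and the acetyl group on C7, while C3 bears two hydrogens on both sides of the reaction. At the saddle point of the step, the acetyl carbonyl group is s-cis to the reacting C4-C7 double bond.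

At B3LYP-D3(BJ)/def2-SVP in the gas phase: electronic energies, counted from the minimum at the reactant end of the path; a bond's progress is the share made of its change in Wiberg bond order between the path's two ends. 36.8 kcal/mol up to the saddle point, +2.4 kcal/mol from end to end of the path. The saddle point has B9-C7 at 1.99 Å (bond order 0.38) and B9-C3 at 1.93 Å (bond order 0.44). There the two forming and breaking bonds have come 48% of their way on the mean; in its class, 135 steps computed alike, the median is 54% and eight of ten lie between 49% and 59%: this step lies at the lower edge of that span, within a point of its end. Cut in two at their median reaction energy, +4.5 kcal/mol, these steps part so: the less uphill half has its saddle points at a median of 52%, the other half at 54%: 2 points apart, the less uphill half the less far along, but step by step the tie is weak (a correlation of +0.49 between reaction energy and progress; under +0.50): in this class the two halves do not part clearly; this step is of the less uphill half. Three classes computed alike, in the order of their median reaction energies, each with that median and with the median of how far the bonds have come at its saddle points: 143 steps of the kind a reduction of a carbonyl group by a borane (hydride from boron to carbon): -41.0 kcal/mol, 31%; 35 steps of the kind a 1,3-dipolar cycloaddition of a nitrile oxide to an imine: -33.2 kcal/mol, 24%; this step's own class, 135 steps: +4.5 kcal/mol, 54%. A next step of this step's class has 5 points to allow for around the class's median: eight of ten or more of its steps keep within that.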